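Take the groups at the reacting atoms from the drawing in `CC(=O)[N-:8][N+:9](C)=[CH2:6].N#C[CH:2]=[CH2:5]>>CC(=O)[N:8]1[N:9](C)[CH2:6][CH2:5][C@@H:2]1C#N`. As drawn, from left to right, this step is a 1,3-dipolar cycloaddition of an azomethine imine to an alkene. What sits on the azomethine imine? N8 carries an acetyl group and the formal negative charge, and its other neighbour is N9. N9 carries a methyl group and the formal positive charge, and a double bond joins it to C6, a methylene end with two hydrogens and no further group. You can see, then, that the chain N8, N9, C6 has a substituent on each nitrogen and none on the carbon. And the alkene? Its two carbons differ: C2 carries the cyano group and one hydrogen, while C5 is a methylene end with two hydrogens.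

Which atoms meet? Read the labels across the arrow. The methylene end C6 of one molecule meets the methylene end C5 of the other, and the new bond C6-C5 forms. The nitrogen with the acetyl group meets the carbon with the cyano group, and the new bond N8-C2 forms. What becomes of the two double bonds? C6-N9 drops to a single bond, and C5-C2 drops to a single bond.

What is new in the product? You now have a five-membered ring with the two nitrogens side by side in it. The formal charges are gone. N8 bears its acetyl group and a new bond to C2, and C2, with its cyano group and one hydrogen, is a stereocentre, drawn as one configuration.

Geometries from B3LYP-D3(BJ)/def2-SVP; on them electronic energies in the gas phase, barriers from the separated molecules. The transition state computed for this step is the exo one; the endo one lies lower in energy. -8.3 kcal/mol: by so much this step's barrier moves from B3LYP/def2-SVP, 11.2 kcal/mol, to B3LYP-D3(BJ)/def2-SVP, 2.9 kcal/mol. Eight of ten of the 95 steps of its class computed alike show a move between -10.3 kcal/mol and -8.2 kcal/mol, with a median of -9.6 kcal/mol: this step lies inside that span. What to allow for on a next step of this class computed alike: 1.4 kcal/mol around the barrier at B3LYP/def2-SVP with the class's median added, as in eight of ten or more of these steps. This step's own sum, 1.6 kcal/mol, misses its barrier at B3LYP-D3(BJ)/def2-SVP by 1.3 kcal/mol: within the allowance.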